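In `COC(=O)[C:1]1=[C:5](Cl)[CH2:8][C:7](=O)[O:6][CH2:3]1>>COC(=O)[C:1]([C:5](Cl)=[CH2:8])=[CH2:3].O=[C:7]=[O:6]`, C8-C7 and C3-O6 are the two bonds that have to break, and C8-C5, C1-C3 and O6-C7 are the three that have to be made double. As drawn, from left to right, this step is a retro-hetero-Diels-Alder loss of carbon dioxide from a 3,6-dihydro-2-pyranone to a diene.

What does the reactant look like around these bonds? Its ring has six members, five carbons and one oxygen, running C1, C5, C8, C7, O6, C3 and back to C1. The ring's one double bond as drawn is C5-C1. C1 bears the methyl ester group and is bonded to C3. C5 bears the chlorine and is bonded to C8. C8 and C3 are both methylene carbons. C7 is a carbonyl carbon, bonded to C8, to O6 and to its carbonyl oxygen, and O6 links C7 to C3.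

Where does the ring open? C8-C7 breaks and C3-O6 breaks, and these two bonds flank the pair C7 and O6. That pair departs with the carbonyl oxygen on C7. O6-C7 rises to a double bond, and C7 now bears two double bonds to oxygen, as carbon dioxide.

What remains of the ring? Four carbons remain as an open chain, C8, C5, C1 and C3. C8-C5 rises to a double bond, C1-C3 rises to a double bond, and C5-C1 drops to a single bond. The new diene has methylene ends at C8 and C3, with the chlorine on C5 and the methyl ester group on C1.

On geometries from B3LYP-D3(BJ)/def2-SVP throughout: electronic energies in the gas phase, with barriers from the reactant at its lowest located minimum. Between B3LYP/def2-SVP and B3LYP-D3(BJ)/def2-SVP this step's barrier moves by -0.9 kcal/mol: from 42.0 kcal/mol to 41.1 kcal/mol. Eight of ten of the 476 steps of its class computed alike show a move between -1.7 kcal/mol and -0.1 kcal/mol, with a median of -1.0 kcal/mol: this step lies inside that span. What to allow for on a next step of this class computed alike: 0.9 kcal/mol around the barrier at B3LYP/def2-SVP with the class's median added, as in eight of ten or more of these steps. This step's own sum, 41.0 kcal/mol, misses its barrier at B3LYP-D3(BJ)/def2-SVP by 0.1 kcal/mol: within the allowance.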